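`C/[N:8]=[N+:6](\C)[N-:1]C.Cl[C:3]#[CH:9]>>C[N:8]1[N:6](C)[N:1](C)[C:3](Cl)=[CH:9]1`

`C/[N:8]=[N+:6](\C)[N-:1]C(=O)C(F)(F)F.Cl[C:3]#[CH:9]>>C[N:8]1[N:6](C)[N:1](C(=O)C(F)(F)F)[C:3](Cl)=[CH:9]1`

The two reactions shown share their class: either one, taken from left to right as drawn, is a 1,3-dipolar cycloaddition of an azimine to an alkyne.

Both the methyl member and the trifluoroacetyl member have on the left-hand side one alkyne, with chlorine on C3 and hydrogen on C9, and one azimine, a chain of the three nitrogens N8, N6 and N1, drawn with a double bond N8-N6, a positive charge on N6 and a negative charge on N1. On the right-hand side of each stands a single molecule with a ring of five atoms: N8, N6, N1, C3 and C9. Two bonds are new there: N8-C9 forms between the end nitrogen N8 and the carbon that carries hydrogen, and N1-C3 forms between N1 and the carbon that carries chlorine. No link between two atoms is gone, but N8-N6 drops to a single bond, C9-C3 is a double bond in place of the triple bond of the alkyne, and the two formal charges are gone from the drawing. The one group that is changed stands on N1: a methyl group in the methyl member, a trifluoroacetyl group, bonded through its carbonyl carbon, in the trifluoroacetyl member. On both sides it sits directly on N1, an atom of the new bond N1-C3.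

In the solvent model no structure is relaxed again: reactants and products stand as optimised in the gas phase; a reaction energy is, for both members, the difference between the separate, relaxed molecules of the two sides, left-hand side subtracted from right-hand side; which member has the lower, that is the more negative, reaction energy is said only for differences above 1.0 kcal/mol; what is compared throughout is the electronic reaction energy at B3LYP-D3(BJ)/def2-SVP.

The reaction energies in the gas phase are -59.3 kcal/mol (the methyl member) and -65.7 kcal/mol (the trifluoroacetyl member); the two differ by 6.4 kcal/mol, with the trifluoroacetyl member the lower.

In a conductor-like polarizable continuum model of toluene the reaction energy of the methyl member is -56.7 kcal/mol and that of the trifluoroacetyl member -61.1 kcal/mol, so that the trifluoroacetyl member lies 4.4 kcal/mol lower.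

Subtracting the methyl member's reaction energy from the trifluoroacetyl member's gives the energy of a formal exchange: the trifluoroacetyl member's reaction forwards, the methyl member's backwards.

On going from the gas phase to the conductor-like model of toluene the reaction energy of the methyl member shifts by +2.6 kcal/mol, the one of the trifluoroacetyl member by +4.6 kcal/mol; the difference reads -6.4 kcal/mol in the gas phase and -4.4 kcal/mol in the conductor-like model of toluene and so changes by 2.0 kcal/mol.

From 377 reactions of this class 570 pairs were formed and counted: a pair's difference changes by a median of 0.8 kcal/mol, against 3.7 kcal/mol for a reaction energy alone, both as sizes; in eight pairs out of ten the change is 1.7 kcal/mol or less; a lower member is named in the gas phase in 447 pairs; in the conductor-like model of toluene that member stays lower in 423, gives way in none, and the call is too close in 24; this pair was itself counted.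

For one more pair from the class, the difference in the gas phase is kept as the estimate in the conductor-like model of toluene, with 1.7 kcal/mol either way covering eight cases out of ten; of the 447 ranked pairs the ranking survives in 423; for a single reaction energy the median shift is 3.7 kcal/mol, two times the difference's 0.8 kcal/mol or more; what is measured is the change of medium, not the error of the continuum model.

This pair's own difference changes by 2.0 kcal/mol between the two settings, outside the rule's 1.7 kcal/mol; and the trifluoroacetyl member keeps the lower reaction energy from the gas phase to the conductor-like model of toluene.

How often such an estimate holds was counted on some computed cases of the class; for further cases it may hold less often.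

On the same geometries the more reliable ωB97M-V/def2-TZVP gives gas-phase reaction energies of -59.2 kcal/mol for the methyl member and -63.2 kcal/mol for the trifluoroacetyl member.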